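Bonds to track in `C[N+:8](=[CH2:6])[N-:7]C(=O)c1ccccc1.N#CC[C:4]#[CH:1]>>C[N:8]1[CH2:6][CH:1]=[C:4](CC#N)[N:7]1C(=O)c1ccccc1`: C6-C1 and N7-C4 are the two that form. As drawn, from left to right, this step is a 1,3-dipolar cycloaddition of an azomethine imine to an alkyne.

The molecule `[CH2:6]=[N+:8](C)[N-:7]C(=O)c1ccccc1` is a chain of C6, N8 and N7. C6 is a methylene end, with two hydrogens, and it is double-bonded to N8. N8 carries a methyl group and the formal plus charge. N7 carries the formal minus charge and a benzoyl group, bonded through the carbonyl carbon.

The other molecule, `[CH:1]#[C:4]CC#N`, is a terminal alkyne. C1 is its end carbon and has one hydrogen. C4 is the inner alkyne carbon and bears a cyanomethyl group, a methylene with the cyano group on it.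

The product `C[N:8]1[CH2:6][CH:1]=[C:4](CC#N)[N:7]1C(=O)c1ccccc1` has no formal charges. It contains a five-membered ring with two neighbouring nitrogens. Read from N8, the ring runs through C6, C1, C4 and N7 and closes back on N8.

The methylene end C6 bonds to the hydrogen-bearing alkyne carbon C1, and N7 bonds to C4, the carbon with the cyanomethyl group. On the bonds that are gone: the double bond C6-N8 drops to a single bond, and C1-C4, drawn triple in the alkyne, is drawn double in the product. That ring double bond has one hydrogen on C1, while C4 has three neighbours: C1, N7 and the methylene of the cyanomethyl group. N7 is therefore a nitrogen directly on the double bond, and it keeps the benzoyl group beside the new N7-C4 bond.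

By reaction energy is meant the difference between the separate, relaxed molecules of the two sides; the two levels differ in how the energy is computed, not in the structures: the geometries are those of B3LYP-D3(BJ)/def2-SVP; the comparison is of electronic energies in the gas phase. This step's reaction energy reads -60.6 kcal/mol at M06-2X/def2-TZVP and -63.7 kcal/mol at ωB97M-V/def2-TZVP: the reaction energy shifts by -3.1 kcal/mol. Over 448 counted steps of this class, the shift has its median at -3.5 kcal/mol; -4.1 kcal/mol to -2.6 kcal/mol holds eight of ten; among those counted, this step lies inside that span. With a further step of this class in hand, the estimate of the reaction energy at ωB97M-V/def2-TZVP is the value at M06-2X/def2-TZVP less 3.5 kcal/mol, give or take 0.9 kcal/mol, as far as that span reaches from the median; that margin is on the change of level alone. Worked on this step, -60.6 kcal/mol less 3.5 kcal/mol makes -64.1 kcal/mol, against -63.7 kcal/mol at ωB97M-V/def2-TZVP, a gap of 0.4 kcal/mol, inside the margin; without the median shift the two values lie 3.1 kcal/mol apart.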